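`Cc1ccc(-[c:8]2[n:2][s:1][c:7](=O)[o:6]2)s1`

Notes to self, straight from the drawing. C8 carries a methylthiophene through a single bond to a thiophene carbon, with the methyl group on the other carbon next to the thiophene sulfur, and C7 carries an exocyclic carbonyl oxygen. N2, S1 and O6 carry no substituent, and no hydrogen sits on any of the heterocycle's atoms. The reaction as drawn: `Cc1ccc(-[c:8]2[n:2][s:1][c:7](=O)[o:6]2)s1>>Cc1ccc([C:8]#[N+:2][S-:1])s1.O=[C:7]=[O:6]`. The step drawn here, read from left to right, is a loss of carbon dioxide from a 1,3,4-oxathiazol-2-one to a nitrile sulfide.

The reactant is one neutral molecule with two five-membered rings, the thiophene and the heterocycle. Going round the heterocycle gives C8, N2, S1, C7, O6 and back to C8. C8-O6 and S1-C7 are both ring bonds and both break, so the ring comes apart into two molecules. No new pair of atoms gets bonded on the product side. What is new there is bond multiplicity: C8-N2 is drawn as a triple bond, and C7-O6 rises to a double bond. One product is the nitrile sulfide, a chain of C8, N2 and S1 with a formal positive charge on N2 and a formal negative charge on S1. The other is carbon dioxide, built from C7, O6 and the carbonyl oxygen.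

Reaction energies are differences between the separate, relaxed molecules of the two sides; only the level of the energy changes: the geometries are those of B3LYP-D3(BJ)/def2-SVP; the energies are electronic, in the gas phase. The reaction energy of this step is 17.0 kcal/mol at M06-2X/def2-TZVP, 21.9 kcal/mol at ωB97M-V/def2-TZVP: a shift of +4.9 kcal/mol. Within the class, over 261 counted steps, shifts run from +4.4 kcal/mol to +5.0 kcal/mol in eight cases of ten, with a median of +4.7 kcal/mol; this step, one of those counted, lies inside that span. As to a further step of the class, add 4.7 kcal/mol to the value at M06-2X/def2-TZVP, and the result estimates its reaction energy at ωB97M-V/def2-TZVP, give or take 0.3 kcal/mol (how far the span above reaches from its median); such a margin covers the move from one level to the other and says nothing of the error left at the second. Worked on this step, 17.0 kcal/mol plus 4.7 kcal/mol makes 21.7 kcal/mol; the value computed at ωB97M-V/def2-TZVP is 21.9 kcal/mol; 0.2 kcal/mol apart, inside the margin.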